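Three substituents sit on or next to the reacting atoms in `CC/[N:7]=[C:5](\C)[CH-:8][N+:3]#[C:2]c1ccc(F)cc1>>CC[n:7]1[c:5](C)[cH:8][n:3][c:2]1-c1ccc(F)cc1`: a para-fluorophenyl group on C2, an ethyl group on N7 and a methyl group on C5. As drawn, from left to right, this step is a ring closure of a C-imidoyl nitrile ylide to an imidazole. The reactant is an open chain of five heavy atoms, running N7, C5, C8, N3, C2. C8 carries one hydrogen and a formal negative charge, and N3 carries a formal positive charge. C2 is the carbon end of a triple bond to N3, and its other neighbour is the aryl ring. N7 is joined to C5 by a double bond, and its other neighbour is the ethyl group. C5 links N7 to C8, and C8 links C5 to N3. N7 and C2 are the two ends of this chain. The one bond that forms, C2-N7, joins those ends and closes a five-membered ring. Along the chain, C5-N7 drops to a single bond, C8-C5 rises to a double bond, and the triple bond C2-N3 is drawn as a double bond in the product. The product `CC[n:7]1[c:5](C)[cH:8][n:3][c:2]1-c1ccc(F)cc1` is a neutral ring in which C2 bears the aryl group between N3 and N7, and N7 is a ring nitrogen bearing the ethyl group. Electronic energies in the gas phase, barriers from the reactant at its lowest located minimum; both levels on geometries from B3LYP-D3(BJ)/def2-SVP. The barrier of this step: 2.4 kcal/mol at B3LYP-D3(BJ)/def2-SVP; 4.3 kcal/mol at ωB97M-V/def2-TZVP; the move, +1.9 kcal/mol. Eight of ten of the 77 steps of its class computed alike show a move between -1.1 kcal/mol and +1.0 kcal/mol, with a median of -0.5 kcal/mol: this step lies over the upper end of that span. The class's median move is small, -0.5 kcal/mol, so it is the allowance that counts; the class's median added to the barrier at B3LYP-D3(BJ)/def2-SVP estimates the barrier at ωB97M-V/def2-TZVP for a next step computed alike, 1.5 kcal/mol being the allowance: eight of ten or more of the steps counted came within the allowance. With no median added, this step's two barriers, 2.4 kcal/mol and 4.3 kcal/mol, are 1.9 kcal/mol apart; the sum with the median is 1.9 kcal/mol, 2.4 kcal/mol the distance left: outside the allowance; here the barrier at B3LYP-D3(BJ)/def2-SVP taken as it is lies nearer than the sum. This step does not belong to the 77 steps counted.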